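How high is the barrier when the chlorophenyl ring of this aminoquinolinone is driven through the plane of its bicyclic partner? The structure under discussion is `c1c2[nH]c([c:10]([NH2:7])[c:9](-[c:6]3[cH:1]ccc[c:3]3[Cl:2])[c:5]2[cH:4]c(c1)Cl)=O`, a bicyclic lactam with a chlorine on its benzo ring and a chlorophenyl ring attached at C9. The ring carrying C9 and C10 also holds the lactam carbonyl and the ring nitrogen, and it is fused to the benzo ring through C5. The moving part is the bond C9-C6, which ties the phenyl ring to the bicyclic frame. The step is a rotation about the bond that joins two aromatic rings, through the plane. Around C9-C6, C3 bears a chlorine, C1 bears a hydrogen, C10 bears an amino group and C5 belongs to a fused ring. The neural network potential OrbMol v2 supplied the energies and geometries.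

The forecaster read the bond C9-C6 as flanked on both sides, with the peri hydrogen H4 acting almost as a true ortho substituent and H1 as the lighter contact. At the start, the forecaster judged that conjugation between the rings could not compete with these clashes, and set them almost perpendicular, tilted a little by the inequality of chlorine and amino group and perhaps by a weak attraction from an amino hydrogen to the chlorine or the phenyl π cloud. In the passage specified for this motion, the chlorine would be pressed against H4 while the amino group met H1, which the forecaster took as the less crowded route, because the chlorine avoided the amino group. The contact between chlorine and H4 still looked severe. Relief was foreseen in bending the bond C9-C6 out of line, opening angles, buckling both rings and pyramidalising the amino nitrogen, whose hydrogens could then retreat from H1. Such relaxation, the forecaster reasoned, would cut the cost substantially and still not remove it. Set beside comparable hindered biaryls, with the amino group only middling in size, the estimate came out as enough to make rotation slow at ordinary temperatures.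

The calculation takes up the route the forecast named. Going through the plane brings C10 past C1 and C5 past C3. The passage with C10 facing C3 was not computed. Geometry comes first, read along the path from the first minimum to the second. The angle between the two ring planes moves from about 75° through 19° in the transition state to about 75°. For the twist at the start the forecast came to 84°, about 9° too wide. The dihedral angle C10-C9-C6-C3 is 167° at the saddle. The contacts at the ring edges come next. At the transition state, where C10 meets C1, N7···H1 is down to 2.15 Å. Where C5 passes C3, H4···Cl2 closes to 2.38 Å at the transition state. The potential mimics ωB97M-V in def2-TZVPD. The frame around the moving bond gives the remaining readings. The angle C10-C9-C6 reads 120° at the saddle, against 120° in the first minimum and 119° in the second minimum. In the first minimum C9-C6 is 1.49 Å, at the saddle point 1.51 Å, in the second minimum 1.49 Å. The energies complete the account. The measure is gas-phase electronic energy, from the starting minimum. The passage requires a barrier of 33.3 kcal/mol. The path was traced from a single initial conformer. For the barrier the forecast stood at 21.0 kcal/mol, 12.3 kcal/mol too low. End minus start comes to 0.3 kcal/mol, and the two count as level.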